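On seeing the two structures, the forecaster thought of a thermal ene-type transfer. In the drawn reaction `N[C:1](N)=[N:9][CH2:7]N.[CH2:2]=[CH2:6]>>N[C:1](N)(/[N:9]=[CH:7]\N)[CH2:6][CH3:2]`, the hydrogen H7 leaves C7 and ends on C2, while C1 becomes bonded to C6. As to names, partner A is `N[CH2:7][N:9]=[C:1](N)N`, which bears C1, H7, C7 and N9, and partner B is `[CH2:2]=[CH2:6]`, which bears C2 and C6. The reacting atoms C1, N9, C7, H7, C2 and C6 form a ring of six atoms at the transition state. Read off the drawing, C1-N9 drops to a single bond, C7-N9 rises to a double bond, and C6-C2 drops to a single bond.

The forecaster reasoned that the two-carbon alkene would be a poor hydrogen acceptor, since it carries no group that could bring down its empty orbital. The barrier was therefore expected to be that of an unactivated reaction of this kind. Two features of the other molecule were thought to pull in opposite directions. The forecaster argued that H7 should be loosened by lone-pair donation from the amino group and the imine nitrogen next to C7. The forecaster also argued that making C1 a saturated carbon with three nitrogens would cost the delocalisation of the guanidine unit. For the geometry, the forecaster pictured the hydrogen near the midpoint between its two carbons. The breaking bond to H7 should be somewhat stretched, and the forming one was expected to be slightly longer. The forecaster judged the breaking and forming of these two bonds to be balanced and the reaction to release only some energy, so that the transition state should be central.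

The optimised saddle point has a single imaginary frequency of 1292i cm-1, and the path has a single stage. On the donor side of the moving hydrogen the structure shows C7-H7 measuring 1.11 Å at the reactant end of the path and C7-H7 measuring 1.36 Å at the transition state. The forecast of 1.38 Å for C7-H7 came out 0.02 Å too long, which counts as a hit. On the acceptor side stands C2-H7 measuring 1.39 Å, against C2-H7 measuring 1.10 Å at the product end of the path. For this second length, the blind forecast of 1.40 Å for C2-H7 at the transition state came out 0.01 Å too long, which counts as a hit. The carbon-carbon contact appears as C1-C6 measuring 2.34 Å, with C1-C6 measuring 1.55 Å at the product end of the path. The motion along the imaginary mode belongs to the hydrogen: C2-H7 makes up 52% of the stretching of the three forming and breaking bonds in the imaginary mode, and C7-H7 makes up 47% of the stretching of the three forming and breaking bonds in the imaginary mode.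

How far have the bonds come? Here by bond order is meant the Wiberg bond order in the IAO basis, by charge the IAO charge, at B3LYP-D3(BJ)/def2-SVP. In these terms C7-H7 stands at 51% of its change in bond order at the transition state, C2-H7 stands at 46% of its change in bond order, and C1-C6 stands at 31% of its change in bond order. Over the whole set, on average the three forming and breaking bonds stand at 43% of their change in bond order. Concerning the place of the saddle point on the path, the blind forecast that the transition state would be central holds: the saddle point is central.

The flow of charge between the molecules can be set beside the frontier orbitals: the gap from the HOMO of partner A to the LUMO of partner B at B3LYP-D3(BJ)/def2-SVP, 5.8 eV, is smaller than the gap from the HOMO of partner B to the LUMO of partner A at B3LYP-D3(BJ)/def2-SVP, 8.6 eV. At the saddle point partner A has given up 0.13 e of charge at the transition state.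

The height of the barrier remains. For the energies, what follows is electronic energy at ωB97M-V/def2-TZVP on geometries from B3LYP-D3(BJ)/def2-SVP in the gas phase wherever nothing else is named, with each barrier counted from the separated molecules. The climb to the six-membered saddle point comes out as a 45.8 kcal/mol barrier in electronic energy above the separated molecules at ωB97M-V/def2-TZVP//B3LYP-D3(BJ)/def2-SVP in the gas phase. Against this number, the blind forecast of 38.0 kcal/mol for the barrier in electronic energy above the separated molecules at ωB97M-V/def2-TZVP//B3LYP-D3(BJ)/def2-SVP in the gas phase came out 7.8 kcal/mol too low.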